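What does the reaction `C/[N:3]=[N+:4](\C)[N-:9]C1CCC1.[CH:7]#[CH:1]>>C[N:3]1[N:4](C)[N:9](C2CCC2)[CH:1]=[CH:7]1` make of its two molecules, and what does the drawing place at each atom that gains a bond?

N3 bears a methyl group, N4 bears a second methyl group and the formal positive charge, N9 bears a cyclobutyl group and the formal negative charge, and C7 and C1 each bear one hydrogen. As drawn, from left to right, this step is a 1,3-dipolar cycloaddition of an azimine to an alkyne.

The azimine `C/[N:3]=[N+:4](\C)[N-:9]C1CCC1` is an open chain of three nitrogens, with a double bond N3-N4 and a single bond from N4 to N9. The alkyne `[CH:7]#[CH:1]` consists of C7 and C1, joined by a triple bond, and their two hydrogens. The product `C[N:3]1[CH:7]=[CH:1][N:9](C2CCC2)[N:4]1C` is one neutral molecule with a five-membered ring of three nitrogens and two carbons, in the order N3, N4, N9, C1, C7. Two bonds are new on the product side: N3-C7 and N9-C1. Each joins one end of the nitrogen chain to one alkyne carbon. No bond is gone outright. N3-N4 drops to a single bond, and C7-C1 drops to a double bond, the one double bond of the ring. The formal charges of N4 and N9 are absent from the product, where each ring nitrogen has three single bonds.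

By reaction energy is meant the difference between the separate, relaxed molecules of the two sides; one set of geometries, optimised at B3LYP-D3(BJ)/def2-SVP, serves both levels; all energies are electronic energies in the gas phase. This step's reaction energy is -49.7 kcal/mol at B3LYP/def2-SVP and -56.3 kcal/mol at B3LYP-D3(BJ)/def2-SVP; that is a shift of -6.6 kcal/mol. Over 413 counted steps of this class, the same change of level shifts the reaction energy by -8.1 kcal/mol in the median, by -9.8 kcal/mol to -6.8 kcal/mol in eight of ten; this step is among those counted and lies over that span. For a further step in this class, its reaction energy at B3LYP/def2-SVP less 8.1 kcal/mol stands for the one at B3LYP-D3(BJ)/def2-SVP; the margin is 1.7 kcal/mol, as far as that span reaches from the median; the margin tells how well the one level can stand in for the other in this class, not how accurate either is. Worked on this step, -49.7 kcal/mol less 8.1 kcal/mol makes -57.8 kcal/mol, against -56.3 kcal/mol at B3LYP-D3(BJ)/def2-SVP, a gap of 1.5 kcal/mol, inside the margin; a step beyond the span's end nearer the median can still lie inside the margin, which is the span's longer side.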